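The forecaster could see the drawn structures, the list of bonds that change, and the method to be used. It could see no energy, no distance and no bond order. What lay before it was the acid `O=C(O)/C=N\O`, written with labels as `O/N=[CH:2]\[C:9](=[O:1])[OH:3]`. The carboxyl carbon C9 carries the carbonyl oxygen O1 and the hydroxyl oxygen O3, and it is joined to the oxime carbon C2. The products are carbon monoxide, `[C-:9]#[O+:1]`, and `[OH:3]/[CH:2]=N\O`. In going from one side to the other, C2-O3 forms, C9-C2 breaks and C9-O3 breaks. The hydroxyl group moves from C9 to its neighbour C2, and C9 leaves with O1. The reacting atoms C9, C2 and O3 make a ring of three atoms at the transition state.

The forecaster reasoned that a hydroxyl group would migrate reluctantly in such a triangle. It thought that the leaving fragment would gain its stabilisation only once it had become true carbon monoxide. The forecaster judged that the oxime group and the lone pairs on O1 would help only slightly, and it expected the barrier to be that of a slow decarbonylation of an acid. On geometry, the forecaster pictured O3 as a bridge between the two carbons. It expected that the new bond to C2 and the carbon-carbon bond would both be clearly stretched, neither one made nor gone. The forecaster inferred from this that the bond changes would stand about midway, and it judged that the transition state would be central.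

Now to the optimised saddle point, beginning with the migrating oxygen. The bond that O3 gives up starts with C9-O3 at 1.34 Å at the reactant end of the path, and the saddle point has C9-O3 at 1.87 Å at the transition state. The bond that O3 makes to the oxime carbon shows C2-O3 at 1.70 Å, on the way to C2-O3 at 1.34 Å at the product end of the path. On this new bond, the blind forecast of 1.85 Å for C2-O3 at the transition state is 0.15 Å longer than the calculated value and counts as a hit. The carbon-carbon bond is the next one to look at. It begins with C9-C2 at 1.49 Å at the reactant end of the path, and the calculation finds C9-C2 at 1.54 Å at the transition state. The forecast of 1.95 Å for C9-C2 is 0.41 Å longer than the calculated value.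

Distances are one measure of the triangle, and the electron count in each bond is another. A word on definitions: bond orders are Wiberg bond orders in the IAO basis and charges are IAO charges, at B3LYP-D3(BJ)/def2-SVP. By this measure the bond order of C9-O3 at the transition state, 0.44, is smaller than that of C9-C2, 0.86. The new bond to C2 carries a bond order of 0.51 for C2-O3 at the transition state, and the carbonyl bond of the leaving fragment has a bond order of 2.21 for C9-O1. Expressed as progress, C9-O3 stands at 61% of its change in bond order, C2-O3 stands at 45% of its change in bond order, and C9-C2 stands at 14% of its change in bond order. Over the whole triangle, the three forming and breaking bonds have made 40% of their change in bond order on average. As for the sequence of the two breaking bonds, along the path C9-O3 changes before C9-C2, and the path has a single stage. Concerning where the saddle point sits between the two ends: the blind forecast that the transition state would be central does not hold: the transition state is early.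

What remains is the cost of the climb. For the energies, the level is ωB97M-V/def2-TZVP//B3LYP-D3(BJ)/def2-SVP in the gas phase and the energies are given in electronic energy, unless something else is named; a barrier is counted from the minimum at the reactant end of the path. The balance of the step is an 8.0 kcal/mol reaction energy in electronic energy between the minima at the two ends of the path at ωB97M-V/def2-TZVP//B3LYP-D3(BJ)/def2-SVP in the gas phase. Two other functionals were tried on the same geometries. One returns a 79.4 kcal/mol barrier in electronic energy above the minimum at the reactant end of the path at B3LYP-D3(BJ)/def2-SVP in the gas phase. Another yields a 79.7 kcal/mol barrier in electronic energy above the minimum at the reactant end of the path at M06-2X/def2-TZVP//B3LYP-D3(BJ)/def2-SVP in the gas phase. The reference method comes out with a 78.0 kcal/mol barrier in electronic energy above the minimum at the reactant end of the path at ωB97M-V/def2-TZVP//B3LYP-D3(BJ)/def2-SVP in the gas phase. Against that value, the blind forecast of 65.0 kcal/mol for the barrier in electronic energy above the minimum at the reactant end of the path at ωB97M-V/def2-TZVP//B3LYP-D3(BJ)/def2-SVP in the gas phase lies 13.0 kcal/mol under the calculated value.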